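What bonds change in `COC/[N:9]=[C:7](\C)[N-:1][N+:6]#[C:8]C>>COC[n:9]1[c:8](C)[n:6][n:1][c:7]1C`, and how high is the barrier?

One bond has to be made, C8-N9, and none has to break. The step drawn here, read from left to right, is a ring closure of an N-imidoyl nitrile imine to a 4H-1,2,4-triazole. Let us read the reactant along its chain. N9 carries the methoxymethyl group and is joined to C7 by a double bond. C7 carries a methyl group and has a single bond to N1. N1 bears the formal negative charge and is bonded to N6, which bears the formal positive charge. N6 is joined by a triple bond to C8, and C8 carries the second methyl group. C8 and N9 are the two ends of this run of atoms, and the new bond joins them. In the product, C8-N9 closes a five-membered ring, and no formal charges remain. C7-N9 drops to a single bond, N1-C7 rises to a double bond, and C8-N6 stands as a double bond where the reactant has a triple one. N9 now bears three single bonds: to C7, to C8 and to the methoxymethyl group.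

In this class one molecule passes through the saddle point; level, geometries and harmonic frequencies: B3LYP-D3(BJ)/def2-SVP, gas phase; both barriers count from the reactant at its lowest located minimum. To the electronic barrier is added the change in zero-point energy, the energy that a molecule's vibrations keep even at absolute zero. This step has an electronic barrier of 4.7 kcal/mol; with zero-point energy it stands at 4.6 kcal/mol: a correction of -0.1 kcal/mol. Among 33 steps of this class the correction runs from -0.7 kcal/mol to -0.4 kcal/mol in four cases of five, with -0.5 kcal/mol as its median; the step told here lies over that range. For a further step of the class: its electronic barrier less 0.5 kcal/mol, margin 0.2 kcal/mol: enough in at least four of five counted steps. For this step the median correction gives 4.2 kcal/mol, the computed barrier 4.6 kcal/mol: a gap of 0.4 kcal/mol, outside the margin.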